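The bonds to be made and broken, named by their atom labels, can be read from the reaction as drawn: `[F:9][C:7][F:3].FC(F)(F)[C:6]#[C:5]Oc1ccccc1>>FC(F)(F)[C:6]1=[C:5](Oc2ccccc2)[C@@:7]1([F:9])[F:3]`. The step drawn here, read from left to right, is an addition of a singlet carbene to an alkyne (a cyclopropene forms). Two bonds are new on the product side, C7-C6 and C7-C5, and C7 is an end of both. No bond of the drawing is gone outright; one of the bonds between two carbons changes its drawn order, as C6-C5 is a triple bond in the alkyne and a double bond in the product. One reactant is difluorocarbene, `[F:9][C:7][F:3]`: its carbon, C7, carries the fluorine atoms F9 and F3 and has no further bond in the drawing. The other reactant, `FC(F)(F)[C:6]#[C:5]Oc1ccccc1`, is an alkyne with two different ends and no hydrogen on either of them. C6 bears a trifluoromethyl group. C5 bears a phenoxy group, whose oxygen links it to an otherwise unsubstituted benzene ring. The two reactants combine into one molecule, the cyclopropene `FC(F)(F)[C:6]1=[C:5](Oc2ccccc2)[C:7]1([F:9])[F:3]`, which holds a three-membered ring. In the product, C7 has four bonds, to F9, F3, C6 and C5, and is the ring atom outside the double bond. The neighbours of C6 are C5, C7 and the carbon of the trifluoromethyl group; those of C5 are C6, C7 and the phenoxy oxygen. All formal charges are zero on both sides. Only the level of the energy changes: the geometries are those of B3LYP-D3(BJ)/def2-SVP; electronic energies in the gas phase are used throughout; each reaction energy is taken between the separate, relaxed molecules of the two sides. For this step the calculation gives a reaction energy of -62.5 kcal/mol at B3LYP-D3(BJ)/def2-SVP and of -56.5 kcal/mol at ωB97M-V/def2-TZVP; the shift is +6.0 kcal/mol. Over 239 counted steps of this class, the shift has a median of +6.1 kcal/mol, eight of ten from +5.0 kcal/mol to +7.3 kcal/mol; among those counted, this step lies inside that span. Given a further step of the class, the estimate of the reaction energy at ωB97M-V/def2-TZVP is the value at B3LYP-D3(BJ)/def2-SVP plus 6.1 kcal/mol, allowing 1.2 kcal/mol, that span's farthest reach from its median; the margin is on the shift between the two levels alone, not on how accurate either level is. On this step: -62.5 kcal/mol plus 6.1 kcal/mol gives -56.4 kcal/mol; the value computed at ωB97M-V/def2-TZVP is -56.5 kcal/mol, a gap of 0.1 kcal/mol, inside the margin.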